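The question is how the ring of the reactant below comes apart along its path, and how high the barrier of that step stands.

At the reactant end of the path lies `N#CC[C:4]1=[CH:2][CH2:8][N:6]=[N:7][C@H:5]1c1ccccc1`, a molecule with a six-membered ring as drawn. Going round that ring one meets C4, C2, C8, N6, N7 and C5, and then C4 again. C2 and C4 share the double bond between carbons, and N6 and N7 share the double bond between nitrogens. C8 is a methylene carbon. C5 is a stereocentre and carries the phenyl group, and C4 carries the cyanomethyl group. The whole step as drawn is `N#CC[C:4]1=[CH:2][CH2:8][N:6]=[N:7][C@H:5]1c1ccccc1>>N#CC/[C:4]([CH:2]=[CH2:8])=[CH:5]\c1ccccc1.[N:6]#[N:7]`. As drawn, from left to right, this step is a retro-Diels-Alder loss of dinitrogen from a 3,6-dihydropyridazine to a diene.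

Two bonds break as drawn, C8-N6 and C5-N7. N6 and N7 leave the ring joined to each other as `N#N`. The four ring carbons stay in one open chain, the diene `[CH2:8]=[CH:2]/[C:4](=[CH:5]/c1ccccc1)CC#N`. In that chain C8-C2 rises to a double bond and C4-C5 rises to a double bond, while C2-C4 drops to a single bond. The cyanomethyl group stays on C4 and the phenyl group stays on C5, and both groups are drawn alike on the two sides. C5 ends as a doubly bonded carbon, so the stereocentre of the reactant is gone.

What is open can now be asked along the path. Unless something else is named, an energy here is an electronic energy at B3LYP-D3(BJ)/def2-SVP in the gas phase, and a barrier is counted from the minimum at the reactant end of the path. Bond orders are Wiberg bond orders in the IAO basis.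

Where does the transition state lie? The transition state lies at 26% of the stretch of the path in which the bonds change. At that saddle point the bonds to look at are C8-N6 and C5-N7, and at 26% of the stretch of the path in which the bonds change the electronic energy at B3LYP-D3(BJ)/def2-SVP in the gas phase is 7.3 kcal/mol above the minimum at the reactant end of the path, with C8-N6 at 1.73 Å (bond order 0.66), C5-N7 at 1.89 Å (0.54).

How high is the barrier of the step? The step has a barrier in electronic energy above the minimum at the reactant end of the path at B3LYP-D3(BJ)/def2-SVP in the gas phase that comes to 7.3 kcal/mol. Beside it stands a barrier in electronic energy above the minimum at the reactant end of the path at ωB97M-V/def2-TZVP//B3LYP-D3(BJ)/def2-SVP in the gas phase that comes to 10.6 kcal/mol.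

How far have the bond changes come at the transition state? Judged by how far the bond changes have come at the transition state, 36% on average (under 40% early, over 60% late), the transition state is early; the per cent of the stretch says where it lies on the way, which is another measure. The path has a single stage.

Then the atoms to look at are C8 and C5, each with its partner on nitrogen, and at 75% of the stretch of the path in which the bonds change the electronic energy at B3LYP-D3(BJ)/def2-SVP in the gas phase is 15.6 kcal/mol below the minimum at the reactant end of the path, with C8-N6 at 2.30 Å (bond order 0.11), C5-N7 at 2.32 Å (0.10). The point at 75% of that stretch is not the path's end: its energy stands 19.8 kcal/mol above the minimum at the product end of the path. The step as a whole has a reaction energy in electronic energy between the minima at the two ends of the path at B3LYP-D3(BJ)/def2-SVP in the gas phase that comes to -35.4 kcal/mol.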